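Let us begin with what the forecaster could see, and what it could not. It had the drawn reaction in front of it: `COC(=O)O[C:5]1=[CH:6][C@H:2](c2ccccc2)[N:7]=[N:9][CH2:3]1>>COC(=O)O[C:5](/[CH:6]=[CH:2]/c1ccccc1)=[CH2:3].[N:7]#[N:9]`. It also had the list of bonds that change, the level and the medium. It had no number from the calculation: no energy, no length, no bond order.

The step drawn here, read from left to right, is a retro-Diels-Alder loss of dinitrogen from a 3,6-dihydropyridazine to a diene.

Now read the structures with me. The reactant has a six-membered ring. Walk round it and you meet C5, C6, C2, N7, N9 and C3. C2 carries the phenyl group, C5 carries the oxygen of the methyl carbonate group, and C3 is a methylene end. Two bonds break, C2-N7 and C3-N9. What happens to the rest of the ring? C2-C6 rises to a double bond, C5-C3 rises to a double bond, and C6-C5 drops to a single bond. The two nitrogen atoms leave as dinitrogen.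

What would you guess from that alone? The forecaster reasoned that the step should release a great deal of energy, because the azo unit would become a triple bond and the diene would gain conjugation with the phenyl ring. From that driving force it concluded that the transition state should lie early. It expected both breaking bonds to stop short of full separation at that point.

And the two ends of the ring? The forecaster argued that the phenyl group should ease the stretch at C2. It expected less help at C3, where only the oxygen on the neighbouring C5 would assist. So C2-N7 should stand longer than C3-N9 at the saddle point.

How high should the climb be? The forecaster thought that the phenyl ring and the oxygen should both assist the formation of the diene, and that this help should ease the climb. It concluded with one figure for the barrier, one length for each of the two breaking bonds and an early transition state.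

Now open the calculation, and take the geometry to begin with, since you can picture it most easily. The optimised reactant has C2-N7 at 1.52 Å at the reactant end of the path, and the saddle point has C2-N7 at 1.89 Å at the transition state. The forecast of 2.20 Å for C2-N7 was 0.31 Å too long.

Move to the methylene end. The optimised reactant has C3-N9 at 1.50 Å at the reactant end of the path, and the saddle point has C3-N9 at 1.71 Å at the transition state. The forecast of 1.98 Å for C3-N9 was 0.27 Å too long. Set the two side by side: C3-N9 at the transition state, 1.71 Å, is shorter than C2-N7, 1.89 Å.

How much energy is at stake? Energies are given in electronic energy at ωB97M-V/def2-TZVP//B3LYP-D3(BJ)/def2-SVP in the gas phase, unless something else is named, and a barrier is counted from the reactant at its lowest located minimum. For the overall balance of the step, the calculation has a reaction energy of -38.9 kcal/mol in electronic energy between the separate, relaxed molecules of the two sides at ωB97M-V/def2-TZVP//B3LYP-D3(BJ)/def2-SVP in the gas phase.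

And how high is the pass you have to cross? The climb comes out as an 11.7 kcal/mol barrier in electronic energy above the reactant at its lowest located minimum at ωB97M-V/def2-TZVP//B3LYP-D3(BJ)/def2-SVP in the gas phase. The blind forecast of 27.0 kcal/mol for the barrier in electronic energy above the reactant at its lowest located minimum at ωB97M-V/def2-TZVP//B3LYP-D3(BJ)/def2-SVP in the gas phase was 15.3 kcal/mol too high.

What do the bonds themselves tell you at the saddle point? By bond order is meant the Wiberg bond order in the IAO basis, by charge the IAO charge, at B3LYP-D3(BJ)/def2-SVP. In the calculation the breaking pair shows C2-N7 with a bond order of 0.55 at the transition state and C3-N9 with a bond order of 0.69. The carbon chain of the coming diene carries C2-C6 with a bond order of 1.23, C5-C3 with a bond order of 1.18 and C6-C5 with a bond order of 1.58. The departing nitrogen pair has N9-N7 with a bond order of 2.31.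

How far along is each breaking bond? C2-N7 has made 41% of its change in bond order, and C3-N9 has made 27% of its change in bond order. On average the two breaking bonds stand at 34% of their change in bond order. For the balance between the two, the optimised structure has a synchronicity of 0.80 at the transition state. The path runs in one stage.

Where, then, does the saddle point lie along that path? The blind forecast that the transition state would be early holds: this is an early transition state.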